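Here is the reaction on the board, and you read it from left to right: `C[C:6](CC1CCCC1)=[O+:5][BH3-:7]>>C[C@@H:6](CC1CCCC1)[O:5][BH2:7]`. What sits on the reacting atoms? Start at C6. On the left it carries a methyl group and a methylene group, and that methylene group leads on to a cyclopentyl ring. That ring has five carbons, and it stands unchanged on both sides of the arrow. Next to C6 stands O5, joined to it by a double bond and drawn with a formal positive charge. The other neighbour of O5 is B7, drawn with a formal negative charge. And what does B7 carry? Three hydrogens, and H7 is one of them; the other two stay on boron through the whole step. You can read the reacting atoms as a chain: C6, O5, B7, with H7 at its end.

As drawn, from left to right, this step is a hydride shift from boron to carbon in the Lewis adduct of a borane and a carbonyl compound.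

Which bonds change, then? Compare the two sides atom by atom. H7-C6 is a new bond: it is absent on the left and present on the right. B7-H7 breaks. That makes one bond formed and one broken. C6-O5 drops to a single bond. B7-O5 is drawn single on both sides, so the drawing alone tells you nothing about it. In the drawing, B7 and C6 are not bonded to each other: O5 stands between them, and H7 goes from one end of the chain to the other.

What has become of the formal charges? On the right both are gone, and O5 and B7 are drawn neutral. And what does C6 bear now? Four different neighbours: H7, O5, the methyl group and the methylene group with its ring. The product as drawn gives C6 a defined configuration. B7 keeps its two remaining hydrogens and stays on O5.

Now you have the two ends of the path. How far from the left end does the saddle point lie, and where does that place this step among its like?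

How far a bond has come means the share that it has made of its change in Wiberg bond order between the path's two ends; energies are electronic, at B3LYP-D3(BJ)/def2-SVP, in the gas phase, counted from the minimum at the reactant end of the path. 15.7 kcal/mol up to the saddle point, -32.2 kcal/mol from end to end of the path. At the saddle point H7-C6 measures 2.16 Å (bond order 0.04) and B7-H7 measures 1.23 Å (bond order 0.91). At the saddle point the two forming and breaking bonds have come 4% of their way on the mean; its class, 180 steps computed alike, has a median of 11%, with eight of ten from 4% to 14%: this step lies at the lower edge of that span, within a point of its end. Of these steps the half with a reaction energy of -37.6 kcal/mol or under has its saddle points at a median of 12%, the other half at 9%: 3 points apart, the more downhill half the further along, but step by step the tie is weak (a correlation of -0.23 between reaction energy and progress; short of -0.50): in this class the two halves do not part clearly; this step is of the less downhill half. Three classes, computed alike and ordered by their median reaction energies, each with that median and, behind it, the median of how far the bonds have come at its saddle points: this step's class, 180 steps: -37.6 kcal/mol, 11%; a 1,3-dipolar cycloaddition of a diazo compound to an imine, 53 steps: -14.6 kcal/mol, 37%; a loss of carbon monoxide from a furan-2,3-dione to an alpha-oxoketene, 307 steps: +19.0 kcal/mol, 68%. On a next step of this step's class allow for 7 points to either side of the class's median: eight of ten or more of its steps lie within that.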